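How high is the barrier to swinging one aromatic ring past its neighbour in these two molecules? We draw molecule A on the left of the board, `CN[C@@H](C)C(=O)N[C@H](C(=O)N1CCC[C@H]1c1s[c:8]([F:6])[c:9](-[c:3]2[cH:1]ccc3ccc[cH:4][c:7]32)[n:2]1)C1CCOCC1`, and molecule B on the right, `COc1cc[c:16]([O:17]C)[c:12](-[c:15]2[c:10]3c(cc[c:14]2F)c(N)c(C(=O)NC2CCC2)n[n:13]3)[cH:11]1`. The energies and coordinates were taken from OrbMol v2, which is a neural network potential. We begin at the moving part of each drawing. In molecule A the bond C3-C9 joins a naphthalene unit, a pair of fused six-membered carbon rings, to a five-membered thiazole ring holding a sulfur and a nitrogen atom. In molecule B the bond C12-C15 joins a benzene ring carrying two methoxy groups to a pair of fused six-membered rings, one of which holds two adjacent nitrogen atoms. In each the step is a biaryl-type turn through the plane. What the two axes share is a single bond between aromatic rings with a fused pair at one end. What sets them apart is the other end, a five-membered ring in molecule A and a six-membered ring in molecule B. These molecules differ in more than the groups next to the axis. Molecule A carries, on the thiazole carbon between sulfur and N2, a pyrrolidine ring whose nitrogen leads through an amide to a chain with a six-membered oxygen ring. Molecule B carries an amino group and a cyclobutyl amide on its nitrogen-holding ring.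

We now walk molecule A through the turn, reading the neighbours before the contacts. In the thiazole ring C9 sits between C8 and N2, and C8 is also bonded to the sulfur, while C3 sits between C1 and C7 on the naphthalene unit. Of the four atoms beside the axis of molecule A, C8 bears a fluorine, N2 is bare, C7 belongs to a fused ring and C1 bears a hydrogen. Going through the plane brings C7 of molecule A past N2 and C1 past C8. Before the turn the twist about C3-C9 of molecule A is about 45°, at the saddle point 2°, after the turn about 40°. The torsion C7-C3-C9-C8 of molecule A is 180° at the saddle. On the edge where C7 of molecule A faces N2, the closest contact at the transition state is H4···N2 at 2.10 Å. On the edge where C1 of molecule A faces C8, the closest contact at the saddle point is H1···F6 at 2.08 Å. The angle C3-C9-C8 of molecule A goes from 125° before the turn to 127° at the transition state and to 126° after the turn. C3-C9 of molecule A moves from 1.48 Å through 1.49 Å at the saddle point to 1.48 Å.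

We take the same steps on the right of the board. Here C15 lies in the ring without nitrogen, N13 is bonded to C10, and the second methoxy group sits para to C16. Next to the axis of molecule B, C16 bears a methoxy group, C11 bears a hydrogen, C14 bears a fluorine and C10 belongs to a fused ring. Going through the plane brings C16 of molecule B past C10 and C11 past C14. The angle between the two ring planes of molecule B moves from about 60° through 11° at the saddle to about 70°. Where C16 of molecule B passes C10, O17···N13 closes to 2.53 Å at the transition state. C16-O17 of molecule B turns as well on the way.

We turn now to the energies and write them under the drawings. Gas-phase electronic energy is meant, counted from the starting form. Our two numbers are a barrier of 3.1 kcal/mol for molecule A and a climb of 26.3 kcal/mol to the saddle point for molecule B. Each barrier comes from one starting conformer only. End minus start of molecule A is 0.3 kcal/mol, too little to call one the lower. The second minimum of molecule B sits 2.0 kcal/mol above the first. One saddle point was computed for each molecule, and others may exist. Those saddle points and minima are the whole of what we have on the board. The potential was built to copy ωB97M-V/def2-TZVPD. We set the two barriers side by side. From molecule A to molecule B the barrier goes up by 23.2 kcal/mol.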